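`C[Si](C)(C)[C@H:2]1[CH:1]=[CH:3][O:4]1`

A trimethylsilyl group sits on C2, the ring carbon bonded to O4, in the step as drawn: `C[Si](C)(C)[C@H:2]1[CH:1]=[CH:3][O:4]1>>C[Si](C)(C)/[CH:2]=[CH:1]\[CH:3]=[O:4]`. The step drawn here, read from left to right, is a four-electron ring opening of a 2H-oxete. On the left stands a four-membered ring of C2, C1, C3 and O4, with a double bond between C1 and C3 and the oxygen joined to both C2 and C3. Besides silicon, C2 carries one hydrogen and is drawn as a stereocentre, while C1 and C3 carry one hydrogen each. On the right stands an open-chain unsaturated aldehyde, with C3 as the aldehyde carbon and C2 as the alkene carbon bearing silicon. O4-C2 breaks, and no pair of atoms that were apart becomes bonded. O4-C3 rises to a double bond, C1-C2 rises to a double bond, and C3-C1 drops to a single bond. The drawing puts the silyl group and C3 on the same side of the new alkene, and C2 is no longer a stereocentre. Electronic energies in the gas phase are used throughout; the geometries come from B3LYP-D3(BJ)/def2-SVP and stay the same at both levels; reaction energies are differences between the reactant and the product, each at its lowest located minimum. From B3LYP-D3(BJ)/def2-SVP to ωB97M-V/def2-TZVP this step's reaction energy goes from -30.0 kcal/mol to -25.4 kcal/mol: a shift of +4.6 kcal/mol. Within the class, over 319 counted steps, the same change of level shifts the reaction energy by +4.3 kcal/mol in the median, by +2.6 kcal/mol to +5.8 kcal/mol in eight of ten; this step is among those counted and lies inside that span. For a further step of this class, add 4.3 kcal/mol to its reaction energy at B3LYP-D3(BJ)/def2-SVP to estimate the one at ωB97M-V/def2-TZVP, give or take 1.7 kcal/mol, that span's farthest reach from its median; such a margin covers the move from one level to the other and says nothing of the error left at the second. This step by the rule: -30.0 kcal/mol plus 4.3 kcal/mol comes to -25.7 kcal/mol; the calculation at ωB97M-V/def2-TZVP has -25.4 kcal/mol, 0.3 kcal/mol away, inside the margin.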